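A student asks: how high is the barrier of this step, and counted from where?

Start with the drawing: `C[N@H+:4](CC#N)[BH3-:1].C1CC[C:8](=[O:9])C1>>C[N:4](CC#N)[BH2:1].C1CC[CH:8]([OH:9])C1`. N4 carries a methyl group, a cyanomethyl group, the hydrogen H4 and the boron B1. B1 carries three hydrogens, and H1 is one of them. The ketone is a five-membered ring. Its carbonyl carbon is C8, double-bonded to O9.

As drawn, from left to right, this step is a transfer of two hydrogens from an amine borane to a carbonyl group.

H4-O9 forms and H1-C8 forms, while H4-N4 breaks and B1-H1 breaks. C8-O9 drops to a single bond.

What would one expect from these structures alone? The forecaster pictured the two transfers as coupled in one cyclic arrangement. It reasoned that the cyanomethyl group would make the proton on N4 more acidic. It thought that a ring ketone would take up hydride less readily than an aldehyde. The forecaster expected a barrier above that of a simple aldehyde yet still accessible, and it argued that such a transfer would avoid charge separation. For the whole step, the forecaster reasoned that turning the carbonyl group into the new bonds to hydrogen would be strongly favourable. It expected the change at the amine borane to be mildly favourable. It judged that the step would be clearly downhill despite what it mistook for the loss of the strong donor-acceptor bond; in fact B1-N4 is kept, as a covalent bond in the product.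

Before any energy, one convention: unless the sentence names something else, read every energy as electronic energy at ωB97M-V/def2-TZVP on geometries from B3LYP-D3(BJ)/def2-SVP in the gas phase and every barrier as measured from the separated molecules.

The saddle point of the step stands at an 11.2 kcal/mol barrier in electronic energy above the separated molecules at ωB97M-V/def2-TZVP//B3LYP-D3(BJ)/def2-SVP in the gas phase. The blind forecast of 24.0 kcal/mol for the barrier in electronic energy above the separated molecules at ωB97M-V/def2-TZVP//B3LYP-D3(BJ)/def2-SVP in the gas phase turned out 12.8 kcal/mol too high.

Now the starting point of the count. The two molecules can lie apart, or they can lie together at the reactant end of the path. With that second zero, the calculation reports a 22.9 kcal/mol barrier in electronic energy above the complex of the two partners at ωB97M-V/def2-TZVP//B3LYP-D3(BJ)/def2-SVP in the gas phase. That minimum is a starting point of its own, and the distance between the two zeros can be read directly. Counted from the complex of the two partners the barrier in electronic energy at B3LYP-D3(BJ)/def2-SVP in the gas phase is 14.7 kcal/mol higher than counted from the separated molecules. The depth of the complex is no sharp number here: in a double-zeta basis close partners borrow each other's basis functions, and that lowers both the complex and the transition state by a few kcal/mol against the separated molecules.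

Next, keep the geometries and change only the method of the energy. One set of structures, the saddle point and the minima on both sides as optimised at B3LYP-D3(BJ)/def2-SVP, gives a barrier in electronic energy above the separated molecules in the gas phase of 4.7 kcal/mol at B3LYP-D3(BJ)/def2-SVP, 9.0 kcal/mol at B3LYP-D3(BJ)/def2-TZVP, 9.9 kcal/mol at M06-2X/def2-TZVP and 11.2 kcal/mol at ωB97M-V/def2-TZVP. Reading along that series, from B3LYP-D3(BJ)/def2-SVP to B3LYP-D3(BJ)/def2-TZVP//B3LYP-D3(BJ)/def2-SVP the barrier, counted from the separated molecules, rises by 4.3 kcal/mol; both barriers are in electronic energy in the gas phase. Likewise, from B3LYP-D3(BJ)/def2-SVP to M06-2X/def2-TZVP//B3LYP-D3(BJ)/def2-SVP the barrier, counted from the separated molecules, rises by 5.2 kcal/mol; both barriers are in electronic energy in the gas phase.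

Last comes where the step leads. The path ends with a -9.4 kcal/mol reaction energy in electronic energy between the minima at the two ends of the path at ωB97M-V/def2-TZVP//B3LYP-D3(BJ)/def2-SVP in the gas phase. It also carries a -8.3 kcal/mol reaction energy in electronic energy between the minima at the two ends of the path at B3LYP-D3(BJ)/def2-SVP in the gas phase. The calculation adds a -14.6 kcal/mol reaction energy in electronic energy between the separate, relaxed molecules of the two sides at ωB97M-V/def2-TZVP//B3LYP-D3(BJ)/def2-SVP in the gas phase. The blind forecast of -22.0 kcal/mol for the reaction energy in electronic energy between the separate, relaxed molecules of the two sides at ωB97M-V/def2-TZVP//B3LYP-D3(BJ)/def2-SVP in the gas phase turned out 7.4 kcal/mol too low.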